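`C[C@:7]1(N)C[CH-:8][C:6](=[CH2:5])[N@H+:2]1C`

The bond to make is C7-C8 and the bond to break is C7-N2, and you can read both off this drawing: `C[C@:7]1(N)C[CH-:8][C:6](=[CH2:5])[N@H+:2]1C>>C[C:7]1(N)C[CH:8]1[C:6](=[CH2:5])[NH:2]C`. The bonds that change in this step: a carbon-carbon bond forms and a carbon-nitrogen bond breaks; the members of its class, steps that start from one molecule, drawn from a public data set and recomputed here, share this pattern. In the steps of one class the same bonds change and the same ones share an atom; the members have at most 10 non-hydrogen atoms.

What is the starting molecule? You have a single five-membered ring, made up of N2, C7, an unlabelled methylene carbon, C8 and C6. What sits at C7? It carries a methyl group and an amino group, and its two ring bonds go to N2 and to the ring methylene. N2 has a hydrogen and a methyl group besides its two ring bonds, and it bears a formal positive charge. C8 has one hydrogen and bears a formal negative charge. C6 stands between C8 and N2, and outside the ring it holds C5, a methylene end joined to it by a double bond.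

Now look at the product. What is new in it? You find a three-membered ring of C7, C8 and the methylene carbon, closed by the new bond C7-C8. C7 keeps its methyl and amino groups on that ring. C8 bears its hydrogen and C6 as a ring substituent. N2 has lost its ring bond to C7 and its formal charge, and it is now an uncharged nitrogen bearing a hydrogen, a methyl group and C6.

Both barriers count from the minimum at the reactant end of the path, at B3LYP-D3(BJ)/def2-SVP in the gas phase, with geometries and harmonic frequencies of that level; in this class one molecule passes through the saddle point. A barrier with zero-point energy is the electronic barrier plus the change in the energy that vibrations retain at absolute zero. A correction of -1.7 kcal/mol leads from this step's barrier of 10.3 kcal/mol in electronic energy to 8.6 kcal/mol with zero-point energy. 135 of this class's steps give a median correction of -1.7 kcal/mol; their middle four fifths span -2.8 kcal/mol to -1.0 kcal/mol; the step told here lies inside that range. With only the electronic barrier of a further step in hand: take off 1.7 kcal/mol, keep 1.1 kcal/mol as margin; at least four of five counted steps lay inside. Applied here the rule yields 8.6 kcal/mol, the calculation 8.6 kcal/mol; that leaves 0.0 kcal/mol, which is inside the margin.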